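What is actually on the page? The step as drawn is `O=C1CC[N+:6](=[CH2:3])[N-:4]1.CCO[C:7]#[CH:2]>>CCO[C:7]1=[CH:2][N:4]2C(=O)CC[N:6]2[CH2:3]1`. C7 carries the ethoxy group through its oxygen, and C2, at the other end of the triple bond, carries a hydrogen. C3 is a methylene end on N6, the ring nitrogen with the formal positive charge. N4 holds the formal negative charge and sits next to the ring carbonyl group. N4 and N6 are bonded to each other inside a five-membered ring.

What has to change? C3-C7 forms and N4-C2 forms, so a new five-membered ring closes through C3, C7, C2, N4 and N6. The C3-N6 bond drops to a single bond. C7-C2 is drawn triple on the left and double on the right. As drawn, from left to right, this step is a 1,3-dipolar cycloaddition of an azomethine imine to an alkyne.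

Where do the structures behind any energy come from? The saddle point and the minima on both sides were optimised at B3LYP-D3(BJ)/def2-SVP, and every other level here is a single point on those geometries. Energies are given in electronic energy at B3LYP-D3(BJ)/def2-SVP in the gas phase and a barrier is counted from the separated molecules, unless something else is named.

What stays open? How high is the barrier at the geometry's own level? What does each other level give for this saddle point? By how much does each of those barriers differ from the one at the geometry's own level?

At the geometry's own level, the calculation has a 6.1 kcal/mol barrier above the separated molecules, in electronic energy at B3LYP-D3(BJ)/def2-SVP in the gas phase. What stands beside that figure? One single point brings a 12.7 kcal/mol barrier above the separated molecules, in electronic energy at B3LYP/def2-SVP//B3LYP-D3(BJ)/def2-SVP in the gas phase. Another brings a 10.0 kcal/mol barrier above the separated molecules, in electronic energy at B3LYP-D3(BJ)/def2-TZVP//B3LYP-D3(BJ)/def2-SVP in the gas phase. The next pair of single points has to be asked as well. One of them gives a 7.3 kcal/mol barrier above the separated molecules, in electronic energy at M06-2X/6-31G(d)//B3LYP-D3(BJ)/def2-SVP in the gas phase, and the other gives an 11.5 kcal/mol barrier above the separated molecules, in electronic energy at M06-2X/def2-TZVP//B3LYP-D3(BJ)/def2-SVP in the gas phase. The remaining level has a 4.8 kcal/mol barrier above the separated molecules, in electronic energy at PBE0-D3(BJ)/def2-SVP//B3LYP-D3(BJ)/def2-SVP in the gas phase.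

A sceptic also wants the two ends of the step, so what lies between the two sides at each level? The geometry's own level has a -67.4 kcal/mol reaction energy between the separate, relaxed molecules of the two sides, in electronic energy at B3LYP-D3(BJ)/def2-SVP in the gas phase. The same order of levels then brings a -61.6 kcal/mol reaction energy between the separate, relaxed molecules of the two sides, in electronic energy at B3LYP/def2-SVP//B3LYP-D3(BJ)/def2-SVP in the gas phase. Next stands a -58.6 kcal/mol reaction energy between the separate, relaxed molecules of the two sides, in electronic energy at B3LYP-D3(BJ)/def2-TZVP//B3LYP-D3(BJ)/def2-SVP in the gas phase. After it comes a -69.4 kcal/mol reaction energy between the separate, relaxed molecules of the two sides, in electronic energy at M06-2X/6-31G(d)//B3LYP-D3(BJ)/def2-SVP in the gas phase. The following single point has a -62.3 kcal/mol reaction energy between the separate, relaxed molecules of the two sides, in electronic energy at M06-2X/def2-TZVP//B3LYP-D3(BJ)/def2-SVP in the gas phase. The remaining level gives a -76.6 kcal/mol reaction energy between the separate, relaxed molecules of the two sides, in electronic energy at PBE0-D3(BJ)/def2-SVP//B3LYP-D3(BJ)/def2-SVP in the gas phase.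

Now the last open question: how far does each barrier stand from the figure at the geometry's own level? Take the levels in the same order. In electronic energy in the gas phase, the change from B3LYP-D3(BJ)/def2-SVP to B3LYP/def2-SVP//B3LYP-D3(BJ)/def2-SVP raises the barrier, counted from the separated molecules, by 6.6 kcal/mol. For the next level, in electronic energy in the gas phase, the change from B3LYP-D3(BJ)/def2-SVP to B3LYP-D3(BJ)/def2-TZVP//B3LYP-D3(BJ)/def2-SVP raises the barrier, counted from the separated molecules, by 3.9 kcal/mol. Then, in electronic energy in the gas phase, the change from B3LYP-D3(BJ)/def2-SVP to M06-2X/6-31G(d)//B3LYP-D3(BJ)/def2-SVP raises the barrier, counted from the separated molecules, by 1.2 kcal/mol. The following case is this: in electronic energy in the gas phase, the change from B3LYP-D3(BJ)/def2-SVP to M06-2X/def2-TZVP//B3LYP-D3(BJ)/def2-SVP raises the barrier, counted from the separated molecules, by 5.4 kcal/mol. For the remaining level, in electronic energy in the gas phase, the change from B3LYP-D3(BJ)/def2-SVP to PBE0-D3(BJ)/def2-SVP//B3LYP-D3(BJ)/def2-SVP lowers the barrier, counted from the separated molecules, by 1.3 kcal/mol.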